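`[CH:1]#[N+:4][NH-:5].C[C:3](C)=[CH2:6]>>C[C:3]1(C)[NH:5][N:4]=[CH:1][CH2:6]1`

`[CH:1]#[N+:4][NH-:5].C[C:3](C#N)=[CH2:6]>>C[C@@:3]1(C#N)[NH:5][N:4]=[CH:1][CH2:6]1`

The two reactions drawn here belong to one class: read from left to right, each is a 1,3-dipolar cycloaddition of a nitrile imine to an alkene.

The nitrile imine is the same three-atom unit in the methyl member and the cyano member: C1 carries one hydrogen and a triple bond to the positive N4, and the negative N5 carries one hydrogen. Each alkene also has the same core: a methylene end, C6, double-bonded to C3, and C3 bears one methyl group. In both members two bonds form, C1-C6 and N5-C3, and no drawn bond breaks outright. C6-C3 drops to a single bond, and C1-N4 is drawn triple on the left and double on the right. The one change is the second group on C3: a methyl group in the methyl member, a cyano group in the cyano member. That group sits directly on C3, an atom that gains a bond to N5. Each product is a five-membered ring of C1, N4, N5, C3 and C6, with a hydrogen on N5 and both groups still on C3.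

The geometries come from B3LYP-D3(BJ)/def2-SVP for both levels; every barrier below is an electronic energy in the gas phase; two barriers that lie 1.0 kcal/mol or less apart count as too close to call; either member's barrier starts from the separated molecules.

At M06-2X/def2-TZVP one finds a barrier of 10.8 kcal/mol for the methyl member and of 5.7 kcal/mol for the cyano member; the cyano member's is the lower by 5.1 kcal/mol.

The barriers at ωB97M-V/def2-TZVP are 9.6 kcal/mol for the methyl member and 5.0 kcal/mol for the cyano member; the cyano member's is the lower by 4.6 kcal/mol.

From M06-2X/def2-TZVP to ωB97M-V/def2-TZVP the methyl member's barrier moves by -1.2 kcal/mol and the cyano member's by -0.7 kcal/mol; taken as the cyano member's barrier less the methyl member's, the gap is -5.1 kcal/mol at M06-2X/def2-TZVP and -4.6 kcal/mol at ωB97M-V/def2-TZVP, a move of 0.5 kcal/mol.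

With 115 pairs of 134 reactions of this class counted, a barrier's move has a median size of 1.4 kcal/mol, a gap's move one of 0.2 kcal/mol, and eight of ten gaps move by no more than 0.4 kcal/mol; 83 of the pairs have a gap that is called at M06-2X/def2-TZVP: at ωB97M-V/def2-TZVP the order is kept in 81 of these, turned round in none and too close to call in 2; this pair is among those counted.

Should a further pair of this class come up, the estimate of the gap at ωB97M-V/def2-TZVP is the gap at M06-2X/def2-TZVP, to within 0.4 kcal/mol in eight cases of ten; the barriers themselves move at least twice as far: 1.4 kcal/mol in the median against 0.2 kcal/mol; none of these numbers says how accurate either level is.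

For this pair the gap's move is 0.5 kcal/mol: beyond the 0.4 kcal/mol of eight in ten; the cyano member has the lower barrier at M06-2X/def2-TZVP and at ωB97M-V/def2-TZVP alike: the order holds.

How often such an estimate holds was counted on some computed cases of the class; for further cases it may hold less often.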